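`C1O[C:2](=[O:9])[C@H]1[OH:5]`

A: Two bonds to hydrogen carry this step. O5-H5 breaks and O9-H5 forms. H5 leaves the hydroxyl oxygen O5 and arrives at the carbonyl oxygen O9.

B: Show me both ends.

A: The reactant is `C1O[C:2](=[O:9])[C@H]1[OH:5]`, a four-membered ring made of one oxygen and three carbons. C2 bears O9 outside the ring, and the neighbouring ring carbon bears O5 with H5. The product is `C1[O+]=[C:2]([OH:9])[C@H]1[O-:5]`.

B: As drawn, the product has a negative formal charge on O5 and a positive one on the ring oxygen. And C2-O9?

A: C2-O9 drops to a single bond, and the double bond is then drawn from C2 to the ring oxygen.

B: Where do the geometries come from?

A: The saddle point and the minima on both sides were optimised at B3LYP-D3(BJ)/def2-SVP. The other two levels are single points on those structures.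

B: Then the questions are these. How high is the barrier? What does each of the other two levels do to it? Give me the convention before any number.

A: Here it is: unless something else is named, an energy here is an electronic energy at B3LYP-D3(BJ)/def2-SVP in the gas phase, and a barrier is counted from the minimum at the reactant end of the path.

B: Shifts before barriers, please, one level at a time.

A: In electronic energy in the gas phase, the change from B3LYP-D3(BJ)/def2-SVP to M06-2X/def2-TZVP//B3LYP-D3(BJ)/def2-SVP moves the barrier, counted from the minimum at the reactant end of the path, by 0.3 kcal/mol, which counts as about the same.

B: And the third level?

A: In electronic energy in the gas phase, the change from B3LYP-D3(BJ)/def2-SVP to ωB97M-V/def2-TZVP//B3LYP-D3(BJ)/def2-SVP moves the barrier, counted from the minimum at the reactant end of the path, by 0.4 kcal/mol, which counts as about the same.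

B: Now the barriers themselves, in the same order of levels.

A: On the geometries optimised at B3LYP-D3(BJ)/def2-SVP, the saddle point's and those of the minima on both sides, the barrier in electronic energy above the minimum at the reactant end of the path in the gas phase comes to 56.6 kcal/mol at B3LYP-D3(BJ)/def2-SVP, 56.4 kcal/mol at M06-2X/def2-TZVP and 56.3 kcal/mol at ωB97M-V/def2-TZVP.

B: What about the energy of the charge-separated product against the reactant, taking the geometry's own level to begin with?

A: The calculation finds a reaction energy of 56.4 kcal/mol in electronic energy between the minima at the two ends of the path at B3LYP-D3(BJ)/def2-SVP in the gas phase.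

B: And the two single points?

A: For the second level the result is a reaction energy of 56.3 kcal/mol in electronic energy between the minima at the two ends of the path at M06-2X/def2-TZVP//B3LYP-D3(BJ)/def2-SVP in the gas phase.

B: The last one?

A: That single point yields a reaction energy of 55.8 kcal/mol in electronic energy between the minima at the two ends of the path at ωB97M-V/def2-TZVP//B3LYP-D3(BJ)/def2-SVP in the gas phase.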